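`COC[CH:1]=[C:6](C)C.C[C:10](=[O:3])[O:9][OH:8]`

Read the groups off the drawing: two methyl groups sit on C6, a methoxymethyl group and one hydrogen sit on C1, and C1 and C6 share the double bond of the alkene: `COC[CH:1]=[C:6](C)C.C[C:10](=[O:3])[O:9][OH:8]>>COC[C@H:1]1[C:6](C)(C)[O:8]1.C[C:10]([OH:3])=[O:9]`. As drawn, from left to right, this step is an epoxidation of an alkene by a peracid (the Prilezhaev reaction). What do you have on the left? Two molecules: the alkene `COC[CH:1]=[C:6](C)C` and peroxyacetic acid `C[C:10](=[O:3])[O:9][OH:8]`. In the acid, C10 carries a double bond to O3 and a single bond to O9, O9 is bonded to O8, and O8 is bonded to H8. What do you have on the right? Two molecules again: the epoxide `COC[C@@H:1]1[O:8][C:6]1(C)C` and acetic acid `C[C:10](=[O:9])[OH:3]`. Which bonds are new? C1-O8 forms and C6-O8 forms, and C1, C6 and O8 make up a three-membered ring. H8-O3 forms too. Which bonds are gone? O8-O9 breaks and O8-H8 breaks. And the bonds that stay but change as drawn? C1-C6 drops to a single bond, C10-O3 drops to a single bond, and O9-C10 rises to a double bond. Which atom of the peracid ends up in the epoxide? O8 alone. In the epoxide, C1 is drawn as a stereocentre with one defined configuration. Both reaction energies are taken between the separate, relaxed molecules of the two sides, the reactant side's energy being taken off the product side's; everything here is at B3LYP-D3(BJ)/def2-SVP in the gas phase, the geometries and harmonic frequencies too; throughout this class two molecules become two others. This step's reaction energy is -51.4 kcal/mol in electronic energy and -50.2 kcal/mol with zero-point energy: a correction of +1.2 kcal/mol. Zero-point energy is what vibrations hold even at absolute zero: the correction is the product side's zero-point energy less the reactant side's. Across all classes, over 2,071 computed steps in which two molecules become two others (none larger than 23 non-hydrogen atoms), the median correction is +1.2 kcal/mol, four in five from -0.2 kcal/mol to +1.8 kcal/mol; where no class is known, add 1.2 kcal/mol to the electronic reaction energy and keep a margin of 1.4 kcal/mol. A step run backwards has the opposite correction, though, so that estimate holds only for steps like those counted. In this one class 503 steps are counted: median correction +1.4 kcal/mol, four fifths of them between +1.0 kcal/mol and +1.7 kcal/mol; this step lies inside that range. For a further step of the class: add 1.4 kcal/mol to its electronic reaction energy to obtain the one with zero-point energy; margin 0.4 kcal/mol, that range's farthest reach from its median; the two margins come from how far the corrections scatter; the error of the level itself is in neither. For this step the coarser estimate, -50.2 kcal/mol, meets the computed value to the tenth. The class's rule, worked likewise: -51.4 kcal/mol plus 1.4 kcal/mol gives -50.0 kcal/mol, 0.2 kcal/mol from the computed -50.2 kcal/mol, inside the class's margin of 0.4 kcal/mol; the nearer estimate is the coarser one.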